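Which bonds are made and broken in `COc1cccc([C:8]2=[C:4](C#N)[C@H:7]3O[C@@H:5]2[CH:2]=[CH:9]3)c1>>COc1cccc(-[c:8]2[c:4](C#N)[cH:7]o[cH:5]2)c1.[CH:9]#[CH:2]`, and how high is the barrier of this step in the calculation? As drawn, from left to right, this step is a retro-Diels-Alder loss of an alkyne from a 7-oxanorbornadiene to a furan.

The bonds to be broken are C7-C9 and C5-C2, and every other change is one of order on a bond already present. C7-C4 and C8-C5 each rise to a double bond, C4-C8 drops to a single bond, and C2-C9 rises to a triple bond.

The reactant is a bicycle. Its six-membered carbocycle runs through C8, C4, C7, C9, C2 and C5, and one oxygen atom bridges C7 and C5. This carbocycle holds two double bonds as drawn, C4-C8 and C2-C9, which lie on opposite sides of it. C7 and C5 are the bridgeheads, and each bears one hydrogen and the bridging oxygen. C4 carries the cyano group. C8 carries a phenyl ring with a methoxy group in the meta position. C2 and C9 each bear one hydrogen.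

What is new in the larger product is the furan ring, five atoms made up of the oxygen, C7, C4, C8 and C5. C7 and C5 are now ring carbons that each bear one hydrogen, next to the oxygen. The cyano group on C4 and the aryl ring on C8 are carried over as substituents on this ring. The smaller product is ethyne, made up of C2 and C9.

On geometries from B3LYP-D3(BJ)/def2-SVP throughout: electronic energies in the gas phase, with barriers from the reactant at its lowest located minimum. This step's barrier reads 39.9 kcal/mol at B3LYP-D3(BJ)/def2-SVP and 43.6 kcal/mol at ωB97M-V/def2-TZVP, a move by +3.7 kcal/mol. That move has a median of +5.4 kcal/mol in its class (153 steps computed alike) and runs from +3.9 kcal/mol to +7.1 kcal/mol in eight of ten: this step lies under the lower end of that span. What to allow for on a next step of this class computed alike: 1.7 kcal/mol around the barrier at B3LYP-D3(BJ)/def2-SVP with the class's median added, as in eight of ten or more of these steps. Tried on this step: 45.3 kcal/mol expected, 43.6 kcal/mol found at ωB97M-V/def2-TZVP: off by 1.7 kcal/mol, inside the allowance.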